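Question: in the step `[H]/N=[C:4](/[O:1][CH3:3])[N:7](C)N>>C[N:7](N)[CH3:3].N=[C:4]=[O:1]`, which bonds change between the labelled atoms, and how far is the barrier of such a step corrected?

As drawn, the reactant `[H]/N=[C:4](/[O:1][CH3:3])[N:7](C)N` has C4 at its centre, and three groups sit on that carbon: a nitrogen with one hydrogen, joined to C4 by a double bond; O1, which carries the methyl carbon C3; and N7. Besides C4, N7 carries a methyl group and an amino group. The products are `CN(C)N`, a hydrazine with two methyl groups on one nitrogen, and `N=C=O`, isocyanic acid.

This step is classed by the bonds that change in it: a carbon-nitrogen bond forms, a carbon-nitrogen bond breaks, a carbon-oxygen bond breaks and a carbon-oxygen single bond becomes a double bond; the other members are steps that start from one molecule, taken from two public data sets and computed anew, that share this pattern. For the class it counts which bonds change and which of them share an atom, nothing else in the molecule; no member has more than 10 non-hydrogen atoms.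

In this molecule C3-O1 breaks and C3-N7 forms, with the methyl carbon C3 as the atom shared by these two bonds. N7-C4 breaks in the same step, which separates the two products, and C4-O1 rises to a double bond. At the saddle point the reacting atoms C3, O1, C4 and N7 form a ring of four atoms. In the products N7 bears C3 in place of C4, which gives it its second methyl group, and C4 bears two double bonds, one to O1 and one to the nitrogen with its hydrogen.

B3LYP-D3(BJ)/def2-SVP, gas phase, for energies, geometries and harmonic frequencies alike; in this class one molecule passes through the saddle point, and both barriers count from the minimum at the reactant end of the path. No vibration is ever at rest; what all of them keep at absolute zero is the zero-point energy, and its change enters the barrier. -2.4 kcal/mol: that is the correction of this step, whose barrier is 71.1 kcal/mol in electronic energy and 68.7 kcal/mol with zero-point energy. -1.9 kcal/mol is the median correction over 123 of the class's steps, and -2.9 kcal/mol to -1.2 kcal/mol holds four in five of them; the step told here lies inside that range. An estimate for a further step of the class: its electronic barrier with 1.9 kcal/mol taken off, give or take 1.0 kcal/mol; at least four counted steps in five bear that out. Applied here the rule yields 69.2 kcal/mol, the calculation 68.7 kcal/mol; that leaves 0.5 kcal/mol, which is inside the margin.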